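Which bonds change between which labelled atoms in this step, and what sits at each reacting atom?

Read as drawn, the reaction `CC(=O)c1ccc([C:7](=[O:1])/[CH:9]=[C:5](/C)[O:4][SiH3:2])cc1>>CC(=O)c1ccc(/[C:7]([O:1][SiH3:2])=[CH:9]/[C:5](C)=[O:4])cc1` has a benzene ring on C7, a methyl group on C5, a hydrogen on C9 between them, and a silyl group on O4.

The step drawn here, read from left to right, is a 1,5-shift of a silyl group between the two oxygens of a silyl enol ether of a 1,3-dicarbonyl compound.

The reactant `CC(=O)c1ccc([C:7](=[O:1])/[CH:9]=[C:5](/C)[O:4][SiH3:2])cc1` holds a chain of three carbons, C7, C9 and C5, with an oxygen at each end: O1 on C7 and O4 on C5. C7 is a ketone carbon, double-bonded to O1 and joined by single bonds to the benzene ring and to C9. C9 is double-bonded to C5. C5 holds O4 by a single bond, and O4 holds Si2, the silicon atom that bears three hydrogens. The benzene ring carries a second substituent, an acetyl group, para to C7. None of the bonds of that acetyl group changes in this step.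

Six bonds change in the step. The O4-Si2 bond breaks and the O1-Si2 bond forms. O1-C7 drops to a single bond and C7-C9 rises to a double bond. C9-C5 drops to a single bond and C5-O4 rises to a double bond.

In the product `C[C:5](=[O:4])/[CH:9]=[C:7](\[O:1][SiH3:2])c1ccc(C(C)=O)cc1`, C7 bears O1 with its silyl group, C5 is the carbonyl carbon of a methyl ketone, and C9 stands between them with its hydrogen.

Electronic energies in the gas phase, barriers from the reactant at its lowest located minimum; both levels on geometries from B3LYP-D3(BJ)/def2-SVP.

This step's barrier is 5.0 kcal/mol at M06-2X/def2-TZVP and 4.5 kcal/mol at ωB97M-V/def2-TZVP: it moves by -0.5 kcal/mol.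

Of its class 96 steps are computed alike: for them that move has a median of -1.3 kcal/mol, and eight of ten lie between -1.8 kcal/mol and -0.6 kcal/mol: this step lies over the upper end of that span.

In eight of ten or more of these steps the class's median, added to the barrier at M06-2X/def2-TZVP, gave the barrier at ωB97M-V/def2-TZVP to within 0.7 kcal/mol: on a next step of the class computed alike allow for that much.

For this step the sum did not come within the allowance: 3.7 kcal/mol, 0.8 kcal/mol from its barrier at ωB97M-V/def2-TZVP; without the median added the miss is 0.5 kcal/mol; this step is one of the 96 steps counted.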